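`COC(=O)[C:6]1=[C:9](C)[CH2:7][S@@:4](=O)[O:3][CH2:1]1>>COC(=O)[C:6]([C:9](C)=[CH2:7])=[CH2:1].O=[S:4]=[O:3]`

`C[C:9]1=[C:6](Cl)[CH2:1][O:3][S@:4](=O)[CH2:7]1>>C[C:9]([C:6](Cl)=[CH2:1])=[CH2:7].O=[S:4]=[O:3]`

The two reactions shown share their class: either one, taken from left to right as drawn, is a retro-hetero-Diels-Alder loss of sulfur dioxide from a sultine to a diene.

Single change between the two: the methoxycarbonyl member has a methoxycarbonyl group on C6, and the chloro member has a chlorine atom there. Left-hand side, in each case: one molecule, a six-membered ring running C6, C9, C7, S4, O3, C1, with C9-C6 drawn double and a further oxygen doubly bonded to S4. Right-hand side: two molecules, an open-chain diene holding C1, C6, C9 and C7, and sulfur dioxide holding S4 and O3. Gone, in both members: C7-S4 and C1-O3 break, which opens the ring and parts S4 and O3 from the carbon chain. New on the right: no new pair of atoms is joined, but C7-C9 rises to a double bond, C6-C1 rises to a double bond and O3-S4 rises to a double bond, while C9-C6 drops to a single bond. The group stands on C6 on both sides, directly on an atom whose bonds change. On the left, C6 is bonded to C1, the carbon whose bond to O3 breaks, and C9 stands between C6 and C7, the carbon whose bond to S4 breaks. On the right, the group sits on an inner carbon of the diene, next to the methylene end C1.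

Lower means more negative or less positive, and a lower member is named only where the two differ by more than 1.0 kcal/mol; the level B3LYP-D3(BJ)/def2-SVP and electronic energy are common to the four reaction energies; reactants and products keep their gas-phase structures, and the solvent model is applied to these in a single-point calculation; right-hand side less left-hand side, taken between the separate, relaxed molecules of the two sides: that is either member's reaction energy.

For the reaction energy in the gas phase the calculation returns 16.9 kcal/mol for the methoxycarbonyl member and 16.5 kcal/mol for the chloro member: a difference of 0.4 kcal/mol, too close to call.

Taken in a conductor-like polarizable continuum model of acetonitrile, the reaction energy is 18.3 kcal/mol in the methoxycarbonyl member's case and 17.0 kcal/mol in the chloro member's; the two differ by 1.3 kcal/mol, with the chloro member the lower.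

Run the chloro member's reaction forwards and the methoxycarbonyl member's backwards, on paper: the energy of that exchange is the chloro member's reaction energy less the methoxycarbonyl member's.

On going from the gas phase to the conductor-like model of acetonitrile the reaction energy of the methoxycarbonyl member shifts by +1.4 kcal/mol, the one of the chloro member by +0.5 kcal/mol: the difference goes from -0.4 kcal/mol to -1.3 kcal/mol, a change of 0.9 kcal/mol.

Within the class (306 counted pairs from 266 reactions), by size, reaction energies shift by 0.6 kcal/mol in the median and differences change by 0.3 kcal/mol; eight in ten differences change by no more than 0.7 kcal/mol; a lower member can be named in the gas phase in 159 pairs: in the conductor-like model of acetonitrile the same member is lower in 140, the other in none, and the call is too close in 19; this pair was itself counted for the class.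

If a further pair from the class is to be judged, the difference in the gas phase is kept as the estimate in the conductor-like model of acetonitrile, with 0.7 kcal/mol either way covering eight cases out of ten; in 140 of the 159 ranked pairs the lower member stays the same; for a single reaction energy the median shift is 0.6 kcal/mol: at least twice a difference's 0.3 kcal/mol; the counts compare one setting with the other and give no verdict on the continuum model.

This pair: a change of 0.9 kcal/mol in the difference, outside the 0.7 kcal/mol that covers eight pairs in ten; the call is too close in the gas phase; in the conductor-like model of acetonitrile the lower reaction energy belongs to the chloro member.

How often such an estimate holds was counted on some computed cases of the class; for further cases it may hold less often.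

A basis as small as def2-SVP describes oxidised sulfur poorly. The gas-phase reaction energies are better taken from ωB97M-V/def2-TZVP, which on the same geometries gives +9.9 kcal/mol for the methoxycarbonyl member and +9.9 kcal/mol for the chloro member.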